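The forecaster could see the two drawn structures, the list of bonds that change and the question asked; it could see no energy, no distance and no charge from the calculation. The starting material is `Nc1cnco1`, a five-membered ring holding one oxygen and one nitrogen, with an amino group on the ring carbon next to the oxygen. In the labelled drawing, `c1n[cH:9]c([NH2:6])o1>>[CH-]1N=[C:9]=C([NH3+:6])O1`, the hydrogen H9 sits on the ring carbon C9, and the amino nitrogen N6 hangs on the neighbouring ring carbon. C9-H9 breaks and N6-H9 forms. The reacting atoms close a ring of four atoms at the transition state. The product `[NH3+:6]C1=[C:9]=N[CH-]O1` is drawn with a positive formal charge on N6 and a negative formal charge on a ring carbon.

From these drawings the forecaster reasoned that every feature of the step should add to its cost. It reasoned that the hydrogen would have to pass through a cramped four-centre arrangement. The forecaster thought that a strong bond from a ring carbon to hydrogen would be given up while only the new bond to nitrogen would come in return. It argued that separated charges would appear with nothing around them to offer support. The forecaster judged that a neutral amine should be a poor acceptor for a proton from a weakly acidic carbon, so that the product should lie high above the reactant. On the geometry, the forecaster inferred that a transition state leading to so costly a product should look like that product. It expected the hydrogen to stand closer to nitrogen than to carbon, with the old bond stretched and the new bond close to made.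

Now to what the calculation gives. The geometry comes ahead of the energies. At the outset the calculation gives a C9-H9 distance of 1.09 Å at the reactant end of the path. At the top of the path it finds 1.25 Å for N6-H9 and 1.67 Å for C9-H9 at the transition state, and the finished bond shows an N6-H9 distance of 1.04 Å at the product end of the path. The saddle point carries a single imaginary frequency of 1335i cm-1, and within that motion C9-H9 makes up 51% of the stretching of the two forming and breaking bonds in the imaginary mode.

A word on the bookkeeping of electrons: charges are IAO charges and bond orders are Wiberg bond orders in the IAO basis, at B3LYP-D3(BJ)/def2-SVP. The calculation gives a bond order of 0.51 for N6-H9 at the transition state and a bond order of 0.36 for C9-H9. As for how the two changes stand against each other, at the transition state, C9-H9 and N6-H9 are about equally far along. Overall, on average the two forming and breaking bonds stand at 63% of their change in bond order at the transition state. The carbon that gives up the hydrogen goes from C9 with a charge of -0.10 e at the reactant end of the path to C9 with a charge of -0.31 e at the transition state. For the course of the step, the path runs in one stage.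

For the energies, the level is ωB97M-V/def2-TZVP//B3LYP-D3(BJ)/def2-SVP in the gas phase and the energies are given in electronic energy, unless something else is named; a barrier is counted from the minimum at the reactant end of the path. The calculation gives a 93.0 kcal/mol barrier in electronic energy above the minimum at the reactant end of the path at ωB97M-V/def2-TZVP//B3LYP-D3(BJ)/def2-SVP in the gas phase. The product side comes with a reaction energy of 82.7 kcal/mol in electronic energy between the minima at the two ends of the path at ωB97M-V/def2-TZVP//B3LYP-D3(BJ)/def2-SVP in the gas phase. A check with other functionals is at hand: on this one geometry the barrier in electronic energy above the minimum at the reactant end of the path in the gas phase comes to 93.5 kcal/mol at B3LYP-D3(BJ)/def2-SVP, 93.9 kcal/mol at M06-2X/def2-TZVP and 93.0 kcal/mol at ωB97M-V/def2-TZVP.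

That leaves the guesses, item by item. On the height of the climb, the blind forecast of 70.0 kcal/mol for the barrier in electronic energy above the minimum at the reactant end of the path at ωB97M-V/def2-TZVP//B3LYP-D3(BJ)/def2-SVP in the gas phase came out 23.0 kcal/mol too low. On the new bond to nitrogen, the blind forecast of 1.25 Å for N6-H9 at the transition state came out exactly right, which counts as a hit. On the bond being given up, the forecast of 1.45 Å for C9-H9 came out 0.22 Å too short. On the place of the saddle point along the path, the blind forecast that the transition state would be late holds: this is a late transition state.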